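Which bonds have to be made and which broken in `C[CH:8]([NH:2][NH:3]N)[CH3:6]>>C[CH-:8]/[NH+:2]=[N:3]/N.[CH4:6]`, going by the labels on C6, C8 and N3, with H3 as the hydrogen that starts on N3? The class of this step gathers steps that start from one molecule, drawn from a public data set and recomputed alike, in each of which, as here, a carbon-hydrogen bond forms, a carbon-carbon bond breaks, a hydrogen-nitrogen bond breaks and a nitrogen-nitrogen single bond becomes a double bond. Of a structure only the changing bonds, and which of them have an atom in common, decide on membership; 10 non-hydrogen atoms is the largest member's size.

What is the starting molecule? It is an uncharged chain of three nitrogens with an isopropyl group on N2 at one end. N2 carries one hydrogen besides its bonds to C8 and N3. N3, the middle nitrogen, carries H3 and the terminal amino group. C8 is the isopropyl carbon that holds N2; it also bears one hydrogen, an unlabelled methyl group and the methyl carbon C6. Which bonds are at stake? C8-C6 breaks, N3-H3 breaks and C6-H3 forms. Where does C6 end up? It leaves as methane, the second product, with H3 as its fourth hydrogen. And the other product? It is one molecule with two formal charges: a double bond now joins N2 and N3, N2 bears a formal plus charge, and C8, with C6 gone, bears a formal minus charge.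

Counted from the minimum at the reactant end of the path: electronic energies, gas phase, geometries from B3LYP-D3(BJ)/def2-SVP throughout. From M06-2X/def2-TZVP to ωB97M-V/def2-TZVP this step's barrier goes from 75.8 kcal/mol to 76.0 kcal/mol: by +0.2 kcal/mol. Among the 57 steps of its class computed alike the median move is 0.0 kcal/mol; between -0.5 kcal/mol and +0.4 kcal/mol lie eight of ten: this step lies inside that span. The class's median move is small, 0.0 kcal/mol, so it is the allowance that counts; for a next step of this class computed alike, add the class's median to its barrier at M06-2X/def2-TZVP and allow 0.5 kcal/mol either way for the barrier at ωB97M-V/def2-TZVP: in the class itself that held for eight of ten or more of the steps. This step's own two misses: 0.2 kcal/mol with nothing added, 0.2 kcal/mol with the median added (75.8 kcal/mol against 76.0 kcal/mol); the second is within the allowance. The 57 steps counted include this step.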